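I start with what is drawn. The diene is `C[C:4]1=[CH:1]C[CH:3]=[CH:7]1`, a ring of five carbons with a methyl group on C4. C4 is an inner carbon of the diene, joined to the terminus C1. The other inner carbon, C7, carries only hydrogen and is joined to the terminus C3. A methylene group links C1 and C3 round the back. The partner is `N#C[C:6]#[CH:8]`. Its C6 carries the cyano group. Its C8 carries only hydrogen.

Now the fork. In both paths two new bonds close a ring between the diene termini and the alkyne carbons. On path 2, C1-C6 forms and C3-C8 forms, which gives `C[C:4]1=[CH:7][C@H:3]2[CH:8]=[C:6](C#N)[C@@H:1]1C2`. On path 1, C1-C8 forms and C3-C6 forms, which gives `C[C:4]1=[CH:7][C@H:3]2C[C@@H:1]1[CH:8]=[C:6]2C#N`. In both, C4-C7 rises to a double bond, C1-C4 and C3-C7 drop to single bonds, C6-C8 drops from a triple to a double bond, and the methylene group becomes the bridge. The whole question is which terminus meets the carbon with the cyano group.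

What would one say from the structures alone? The forecaster reasoned that the methyl group on C4 should push electron density toward the neighbouring terminus C1. It reasoned that the cyano group should leave C8 as the alkyne carbon best able to accept electrons. The forecaster thought that the best pairing would be C1 with C8. The forecaster expected that path 1 would have the lower barrier.

I need an energy convention before going on: what follows is electronic energy at ωB97M-V/def2-TZVP on geometries from B3LYP-D3(BJ)/def2-SVP in the gas phase wherever nothing else is named, with each barrier counted from the separated molecules. On the two barriers, the blind forecast that path 1 would have the lower barrier does not hold: the barrier in electronic energy above the separated molecules at ωB97M-V/def2-TZVP//B3LYP-D3(BJ)/def2-SVP in the gas phase on path 2, 15.7 kcal/mol, and that on path 1, 15.7 kcal/mol, are about the same.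

I commit to that and put the gap beside it. In the calculation, the barrier in electronic energy above the separated molecules at ωB97M-V/def2-TZVP//B3LYP-D3(BJ)/def2-SVP in the gas phase of path 1 and that of path 2 lie 0.0 kcal/mol apart, which counts as about the same. The verdict is plain: path 1 and path 2 lie too close to name a winner.

Next I walk each path to its saddle point. The reacting atoms form a ring of six atoms in each. One convention is due here: by bond order is meant the Wiberg bond order in the IAO basis, by charge the IAO charge, at B3LYP-D3(BJ)/def2-SVP.

Path 2 is my starting case. The optimised structure has 2.47 Å for C1-C6 and 2.09 Å for C3-C8 at the transition state of path 2. As for the progress of the two bonds, at the transition state of path 2, C1-C6 is less advanced than C3-C8. The alkyne carbons carry -0.10 e on C6 at the transition state of path 2 and -0.15 e on C8.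

Now path 1. Its saddle point shows 2.04 Å for C1-C8 and 2.58 Å for C3-C6 at the transition state of path 1. Here at the transition state of path 1, C1-C8 is further along than C3-C6. The alkyne carbons carry -0.15 e on C8 at the transition state of path 1 and -0.11 e on C6.

I check the diene termini as well. Side by side, the two paths are about the same in the charge on C1 and the charge on C3, all at the transition state. On the position along the path, the transition state is early in both paths.

What about the products? For the two bicyclic products, the reaction energy in electronic energy between the separate, relaxed molecules of the two sides at ωB97M-V/def2-TZVP//B3LYP-D3(BJ)/def2-SVP in the gas phase on path 2, -41.4 kcal/mol, and that on path 1, -41.3 kcal/mol, are about the same.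

One more look, at the geometry's own level: the barrier in electronic energy above the separated molecules at B3LYP-D3(BJ)/def2-SVP in the gas phase on path 2, 10.1 kcal/mol, and that on path 1, 9.5 kcal/mol, are about the same.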